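Student: Which bonds change when this cyano compound comes apart, and what margin do I keep on its barrier?

Tutor: Start with the drawing, `N#[C:6][NH:5][CH2:9][NH2:7]>>[NH:5]=[CH2:9].N#[C:6][NH2:7]`: the reactant has a cyano group on N5 and an amino group at N7, with the methylene carbon C9 between these two nitrogens. The steps of one class all share one pattern of changing bonds between the same elements; in this step a carbon-nitrogen bond forms, two carbon-nitrogen bonds break and a carbon-nitrogen single bond becomes a double bond; the members are steps that start from one molecule, taken from a public data set and computed anew. The class takes in which changing bonds share an atom and leaves out all else in a structure; in size the members go up to 10 non-hydrogen atoms.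

Now take the reactant atom by atom. C6 carries its triple bond to the cyano nitrogen and a single bond to N5. N5 carries one hydrogen and stands between C6 and C9. C9 carries two hydrogens, and N7 carries two hydrogens as well. No atom has a formal charge, and C6, N5, C9 and N7 stand in an open chain as drawn. N7-C6 forms and N5-C6 breaks in the same step, so C6 changes its nitrogen. C9-N7 breaks, and C9-N5 rises to a double bond. At the saddle point, N5, C6, N7 and C9 form a ring of four atoms. The products are methanimine, with its new double bond between C9 and N5, and cyanamide, in which C6 now bears N7.

In this class one molecule passes through the saddle point; its barriers here are measured from the minimum at the reactant end of the path, at B3LYP-D3(BJ)/def2-SVP, gas phase, on that level's own geometries and harmonic frequencies. To the electronic barrier is added the change in zero-point energy, the energy that a molecule's vibrations keep even at absolute zero. -2.3 kcal/mol: that is the correction of this step, whose barrier is 72.6 kcal/mol in electronic energy and 70.3 kcal/mol with zero-point energy. In the 156 steps counted for this class the median correction is -2.5 kcal/mol, four in five from -3.6 kcal/mol to -1.6 kcal/mol; this step's correction lies inside that range. With 2.5 kcal/mol taken off, the electronic barrier met the barrier with zero-point energy within 1.1 kcal/mol in at least four of five counted steps; the same serves for a further step of the class. Tried on this step: 72.6 kcal/mol with 2.5 kcal/mol taken off comes to 70.1 kcal/mol; the calculation gives 70.3 kcal/mol: 0.2 kcal/mol off, inside the margin.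

How often such an estimate holds was counted on some computed cases of the class; for further cases it may hold less often.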